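In `COC(=O)[CH:8]=[N+:1]=[N-:5].CS[C:7]#[C:6]C>>COC(=O)[C@@H:8]1[N:1]=[N:5][C:6](C)=[C:7]1SC` the diazo carbon C8 bears a methoxycarbonyl group and one hydrogen, while the alkyne partner has a methylthio group on C7 and a methyl group on C6. In `c1ccc([CH:8]=[N+:1]=[N-:5])cc1.CS[C:7]#[C:6]C>>CS[C:7]1=[C:6](C)[N:5]=[N:1][C@@H:8]1c1ccccc1` the alkyne partner is unchanged and a phenyl group replaces the ester group on C8. The change sits on an atom that gains a bond. In both reactions C8-C7 and N5-C6 form, C8-N1 drops to a single bond, C6-C7 drops from a triple to a double bond, and a five-membered ring closes. In the product C8 is a ring carbon that still bears the varied group, next to C7 with its methylthio group.

From the structures one would expect C8 to be the nucleophilic end of the dipole, with electron density flowing toward C7. The forecaster reasoned that a phenyl group would raise the occupied orbital of the dipole and make C8 a better nucleophile. The methoxycarbonyl group was thought to pull that orbital down and to make C8 less willing to donate into the alkyne. The forecaster argued that the alkyne would offer no compensating gain through attack in the reverse sense. The forecaster expected the phenyl member to have the lower barrier, and it guessed a figure for the gap between the two barriers.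

Energies are given in electronic energy at ωB97M-V/def2-TZVP//B3LYP-D3(BJ)/def2-SVP in the gas phase and a barrier is counted from the separated molecules, unless something else is named. The blind forecast that the phenyl member would have the lower barrier holds: the barrier in electronic energy above the separated molecules at ωB97M-V/def2-TZVP//B3LYP-D3(BJ)/def2-SVP in the gas phase for the methoxycarbonyl member, 20.0 kcal/mol, is higher than that for the phenyl member, 15.7 kcal/mol. As for the size of the gap, the blind forecast of 2.0 kcal/mol for the gap by which the phenyl member would lie below the other, both barriers taken in electronic energy above the separated molecules at ωB97M-V/def2-TZVP//B3LYP-D3(BJ)/def2-SVP in the gas phase, came out 2.3 kcal/mol too small. In the calculation, the barrier in electronic energy above the separated molecules at ωB97M-V/def2-TZVP//B3LYP-D3(BJ)/def2-SVP in the gas phase of the methoxycarbonyl member lies 4.3 kcal/mol above that of the phenyl member.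

What do the two transition states look like? The reacting atoms form a ring of five in both, and the methoxycarbonyl member has the s-cis shape, with the oxygen of the non-reacting carbonyl group on the same side of its bond to C8 as the double bond C8-N1. The varied group stands on C8. The bond to look at then is C8-C7, and beside it N5-C6, the other new bond. By bond order is meant the Wiberg bond order in the IAO basis, at B3LYP-D3(BJ)/def2-SVP. The transition state is early in both members. The two members are about the same in the mean share of their change in bond order that the two forming bonds have made, the share of its change in bond order that C8-C7 has made, the share of its change in bond order that N5-C6 has made and the synchronicity, all at the transition state. C8-C7 and N5-C6 are about equally far along at the transition state of the methoxycarbonyl member.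

The path ends at the ring product of each member. The reaction energy in electronic energy between the separate, relaxed molecules of the two sides at ωB97M-V/def2-TZVP//B3LYP-D3(BJ)/def2-SVP in the gas phase for the phenyl member, -54.6 kcal/mol, is lower than that for the methoxycarbonyl member, -49.2 kcal/mol. How far do the two barriers hang on the level used? The barrier in electronic energy above the separated molecules at B3LYP-D3(BJ)/def2-SVP in the gas phase for the methoxycarbonyl member, 15.3 kcal/mol, is higher than that for the phenyl member, 12.1 kcal/mol.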